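The groups at the reacting atoms can be read straight off the drawing: `C[N+:5](C)([C:6]1([CH3:4])CCCC1)[O-:3]>>C1CC[C:6](=[CH2:4])C1.C[N:5](C)[OH:3]`. The step drawn here, read from left to right, is a Cope elimination.

The left side is a single molecule, an amine oxide. Its nitrogen, N5, carries a formal plus charge and holds two methyl groups, the oxygen O3 with a formal minus charge, and the ring carbon C6. Besides N5, C6 is bonded to the methyl carbon C4 and two ring neighbours, and it bears no hydrogen. C4 has three hydrogens, one of them named H4. The ring of this molecule holds five carbons.

The right side has two neutral molecules. One is the hydrocarbon methylenecyclopentane, `[CH2:4]=[C:6]1CCCC1`, whose double bond joins the ring carbon C6 to the methylene end C4. The other is dimethylhydroxylamine, `C[N:5](C)[OH:3]`, in which O3 carries the former H4. H4 passes from C4 to O3: H4-C4 breaks and H4-O3 is the new bond. C6-N5 breaks, and this cuts the nitrogen off from the ring. C4-C6 rises to a double bond. The formal charges on N5 and O3 are gone on this side.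

All energies are electronic energies in the gas phase; the geometries come from B3LYP-D3(BJ)/def2-SVP and stay the same at both levels; a reaction energy is the difference between the separate, relaxed molecules of the two sides. This step's reaction energy is 6.9 kcal/mol at B3LYP-D3(BJ)/def2-SVP and 3.5 kcal/mol at B3LYP-D3(BJ)/def2-TZVP, a shift of -3.4 kcal/mol. Among the 61 steps counted for this class, the same change of level shifts the reaction energy by -3.0 kcal/mol in the median, by -4.3 kcal/mol to -2.0 kcal/mol in eight of ten; among those counted, this step lies inside that span. As to a further step of the class, the estimate of the reaction energy at B3LYP-D3(BJ)/def2-TZVP is the value at B3LYP-D3(BJ)/def2-SVP less 3.0 kcal/mol, with a margin of 1.3 kcal/mol, as far as that span reaches from the median; such a margin covers the move from one level to the other and says nothing of the error left at the second. Applied to this step, the rule turns 6.9 kcal/mol into 3.9 kcal/mol (less 3.0 kcal/mol), where B3LYP-D3(BJ)/def2-TZVP gives 3.5 kcal/mol, a gap of 0.4 kcal/mol, inside the margin.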